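The problem: `C[CH2:9][CH:5](C)N[CH:1]=O>>C[CH:5]1N[C:1]1=O.C[CH3:9]` turns the formamide `CCC(C)NC=O` into the three-membered lactam `CC1NC1=O` and ethane, `CC`. How high is the barrier above the reactant, and where between the two sides does the transition state stand? The saddle point and the energies are the RGD1 data set's: electronic energies at B3LYP-D3/TZVP in the gas phase, each side as the set optimised it, each molecule on its own. The set assigned the saddle point to this reaction with a trained classifier and reports no path followed from it at a DFT level. Bond orders (Wiberg, IAO basis) and IAO charges are ours, at B3LYP-D3(BJ)/def2-SVP on the set's geometries.

Which bonds change? The drawn structures show four. C1-H1 breaks and C5-C9 breaks; C9-H1 forms and C5-C1 forms. In the reactant, C1 and C5 are both bonded to the nitrogen atom, so the new carbon-carbon bond closes a ring of three atoms.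

What kind of transition state is this? The reacting atoms C1, H1, C9 and C5 form a ring of four atoms there.

How high should the climb be? The forecaster reasoned that no pi system or lone pair assists the exchange at C5 or C9, so that two strong sigma bonds would have to be given up for scant return. It expected a very high barrier, softened somewhat by a weak formyl bond to hydrogen and by the nitrogen next to C5.

Where should the hydrogen stand? The forecaster thought that its shift between an acyl carbon and an alkyl carbon would cost or release almost nothing, and it expected H1 to be roughly equally shared between the two carbons.

And the ring closure? The forecaster argued that C1 and C5 would sit close in the reactant, and it expected only a partial pinch at nitrogen at the saddle point.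

Now the energies. The calculation finds a 93.9 kcal/mol barrier above the reactant. On the height: the blind forecast of 98.0 kcal/mol for the barrier lies 4.1 kcal/mol over the calculated value. The two sides differ by a 47.6 kcal/mol reaction energy. The way back has a reverse barrier of 46.2 kcal/mol above the separate products.

How do the four distances stand? The optimised saddle point has C9-H1 at 1.40 Å and C5-C1 at 2.44 Å and C1-H1 at 1.37 Å and C5-C9 at 2.39 Å at the transition state. For the breaking bond to hydrogen, the forecast of 1.40 Å for C1-H1 is 0.03 Å longer than the calculated value and counts as a hit. The forecast of 2.10 Å for C5-C1 is 0.34 Å shorter than the calculated value.

How far has each bond come? On the hydrogen: at the transition state, C1-H1 and C9-H1 are about equally far along. For the two carbon-carbon bonds, C5-C9 stands at 64% of its change in bond order at the transition state, and C5-C1 stands at 15% of its change in bond order. On average the four forming and breaking bonds stand at 42% of their change in bond order, and the saddle point is central.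

In short: a barrier of 93.9 kcal/mol above the reactant at B3LYP-D3/TZVP; a central transition state.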